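A student asks: how high is the barrier for turning the amide group in this molecule? Before any answer, we look at the drawing. `c1cccc(N(S(=O)(=O)c2cc[c:2]([NH:3][C:5](=[O:6])[C@@:7]([CH3:4])(O)C(F)(F)F)[cH:8]c2)C)c1` OrbMol v2 (a neural network potential) produced the geometries and energies. Start at the middle of the chain. N3 carries H3, the ring carbon C2 and the carbonyl carbon C5, and C5 carries O6 and C7. C7 is a stereocentre bearing a hydroxyl group, a trifluoromethyl group and the methyl carbon C4. The benzene ring holding C2 has, on the carbon opposite C2, a sulfonyl group, and its sulfur is bonded to a nitrogen that carries a methyl group and a phenyl ring. No bond forms or breaks: this is a rotation about the bond from carbon to nitrogen in an N-aryl amide. The moving part is C5-N3, with the aryl group and H3 on its nitrogen end, and O6 and C7 on its carbon end.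

The drawing leaves several things open. Which group on N3 faces O6, and does that change? C2 and H3 trade places: C2 is on the side of O6 at the outset, H3 at the finish. The torsion angle O6-C5-N3-C2 moves from about 0° through -64° at the top to about -155°. The torsion angle O6-C5-N3-H3 reads 64° at the top, against about 170° at the outset and about 5° at the finish. At the top both groups on N3 lean toward O6, one on each face of the carbonyl plane.

What becomes of the axis and the carbonyl while this happens? C5-N3 is 1.37 Å at the outset, 1.45 Å at the top and 1.37 Å at the finish. At the top C5-O6 measures 1.19 Å; it is 1.21 Å at the outset and 1.21 Å at the finish.

Does N3 keep its shape along the way? At the top the total of the bond angles around N3 comes to about 335°; it is 359° at the outset and 358° at the finish. Just one of the two paths over the top was computed.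

Do the neighbouring bonds stay still? C2-N3 turns as well on the way, and at the top the twist about C2-N3 (zero when flat) comes to about 45°; it is about 25° at the outset and about 45° at the finish. The potential mimics ωB97M-V in def2-TZVPD. C5-C7 turns as well on the way: the torsion N3-C5-C7-C4 is about 175° at the outset, -150° at the top and about -120° at the finish.

Now we can turn to the energies. The zero is the starting form, in gas-phase electronic energy. The answer to the student is a climb of 12.0 kcal/mol to the saddle point. The barrier is that of a single initial conformer. The step ends 5.8 kcal/mol above its start. Last, the same profile gives 6.2 kcal/mol for the reverse step.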